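`C[C:6](=[CH2:5])[CH-:4][N+:8]#[C:7]c1ccc(C#N)cc1`

Question: in this step, which bond is new, which bonds change their drawn order, and what sits at the atoms involved? A para-cyanophenyl group sits on C7 and a methyl group sits on C6 in `C[C:6](=[CH2:5])[CH-:4][N+:8]#[C:7]c1ccc(C#N)cc1>>C[C:6]1=[CH:4][N:8]=[C:7](c2ccc(C#N)cc2)[CH2:5]1`. As drawn, from left to right, this step is a 1,5-electrocyclisation of a C-vinyl nitrile ylide.

The reactant is an open chain running C5, C6, C4, N8, C7. C5 is a methylene end, double-bonded to C6. C6 is singly bonded to C4, a carbon with one hydrogen and the formal negative charge. C4 is bonded to N8, which has the formal positive charge and a triple bond to C7. The product `C[C:6]1=[CH:4][N:8]=[C:7](c2ccc(C#N)cc2)[CH2:5]1` is a five-membered ring with no formal charge. C7-C5 forms and closes that ring, joining the methylene end to the carbon that bears the aryl group. No bond breaks. C6-C5 drops to a single bond. C4-C6 rises to a double bond. C7-N8, triple in the reactant, drops to a double bond. On the product side, C5 is a ring methylene flanked by C6 and C7, and C7 has three neighbours: N8, C5 and the aryl group.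

Electronic energies in the gas phase are used throughout; each reaction energy is taken between the reactant and the product, each at its lowest located minimum; both levels are run on one set of geometries, from B3LYP-D3(BJ)/def2-SVP. This step's reaction energy reads -47.7 kcal/mol at M06-2X/def2-TZVP and -51.3 kcal/mol at ωB97M-V/def2-TZVP; the shift is -3.6 kcal/mol. In this class, with 99 steps counted, the shift has its median at -3.9 kcal/mol; -4.2 kcal/mol to -3.2 kcal/mol holds eight of ten; this step is among those counted and lies inside that span. Given a further step of the class, the reaction energy at ωB97M-V/def2-TZVP is estimated as the one at M06-2X/def2-TZVP less 3.9 kcal/mol, usually to within 0.7 kcal/mol, as far as that span reaches from the median; it is the shift's spread that the margin measures: how near either level comes to the true value is another matter. This step by the rule: -47.7 kcal/mol less 3.9 kcal/mol comes to -51.6 kcal/mol, against -51.3 kcal/mol at ωB97M-V/def2-TZVP; the difference, 0.3 kcal/mol, is inside the margin.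

How often such an estimate holds was counted on some computed cases of the class; for further cases it may hold less often.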